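What could the forecaster see, and what not? It saw the structures, the bonds that change, the level of theory and the medium, and it saw no number from any calculation. The reaction as drawn is `CO[C:8](=[CH2:5])[CH2:7][O:6][S@@:9](C)=O>>CO[C:8]([CH2:5][S@:9](C)(=O)=[O:6])=[CH2:7]`.

The step drawn here, read from left to right, is a [2,3] rearrangement of an allyl sulfinate to an allyl sulfone.

What can be read off the drawing? On the left, a methoxy group stands on C8, and C8 carries a double bond to the methylene end C5 and a single bond to C7. From C7 the chain runs through O6 to S9, which bears a methyl group and a second oxygen. On the right, C5-S9 is the new bond and C7-O6 is lost. C5-C8 drops to a single bond, C8-C7 rises to a double bond, and O6-S9 rises to a double bond. The reacting atoms C5, C8, C7, O6 and S9 form a ring of five atoms at the transition state. The drawing leaves three things open: how high the barrier stands, how long the two changing bonds are at the transition state, and where on the path that transition state lies.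

The forecaster reasoned that a sulfone with its two strong sulfur-oxygen double bonds should be much more stable than a sulfinate ester with its weak carbon-oxygen single bond. It expected a strongly exothermic step. Such a step should have its transition state on the reactant side of the path, and the forecaster concluded that it would be early. The forming C5-S9 was expected to be still long at that point. The breaking C7-O6 was expected to be only moderately stretched. The forecaster judged the height of the barrier from the kind of step. It reasoned that the methoxy group on C8 should make C5 a readier partner for sulfur, and that this should lower the estimate somewhat.

Each of these expectations needs its own number, and the geometry comes first. What does the breaking bond look like? It starts from C7-O6 at 1.43 Å at the reactant end of the path. The optimised structure then has C7-O6 at 2.09 Å at the transition state. The forecast of 1.95 Å for C7-O6 is 0.14 Å shorter than the calculated value and counts as a hit.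

And the forming bond? Its end point is C5-S9 at 1.84 Å at the product end of the path, and the computed saddle geometry has C5-S9 at 2.61 Å at the transition state. The forecast of 2.45 Å for C5-S9 is 0.16 Å shorter than the calculated value.

Two distances still leave open how far each bond has come on its way, and that question needs a measure of bonding. For that measure, bond orders are Wiberg bond orders in the IAO basis and charges are IAO charges, at B3LYP-D3(BJ)/def2-SVP. The optimised structure carries C7-O6 with a bond order of 0.34 at the transition state and C5-S9 with a bond order of 0.18. Set against the two ends of the path, C7-O6 stands at 64% of its change in bond order, while C5-S9 stands at 25% of its change in bond order. On average the two forming and breaking bonds stand at 44% of their change in bond order. The blind forecast that the transition state would be early does not hold: this is a central transition state. C7-O6 is further along than C5-S9 at the transition state. Along the path the bonds change in one stage.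

What of the bonds in the allyl part and at sulfur? The optimised structure holds C8-C7 with a bond order of 1.36 at the transition state, C5-C8 with a bond order of 1.45 and O6-S9 with a bond order of 1.00.

Where does charge go on the way to that point? O6 moves from -0.58 e on O6 at the reactant end of the path to -0.76 e on O6 at the transition state. S9 moves from 1.24 e on S9 at the reactant end of the path to 1.42 e on S9 at the transition state. The two carbon ends have their own pair of values: C5 goes from -0.35 e on C5 at the reactant end of the path to -0.28 e on C5 at the transition state, and C7 goes from -0.08 e on C7 at the reactant end of the path to -0.18 e on C7 at the transition state.

The remaining question is the cost, and before any energy can be trusted its terms have to be fixed: energies are given in electronic energy at ωB97M-V/def2-TZVP//B3LYP-D3(BJ)/def2-SVP in the gas phase, unless something else is named, and a barrier is counted from the minimum at the reactant end of the path. Where does the path end? It closes with a reaction energy in electronic energy between the minima at the two ends of the path at ωB97M-V/def2-TZVP//B3LYP-D3(BJ)/def2-SVP in the gas phase that comes to -15.7 kcal/mol. How high is the climb to the transition state? The calculation gives a barrier of 38.5 kcal/mol in electronic energy above the minimum at the reactant end of the path at ωB97M-V/def2-TZVP//B3LYP-D3(BJ)/def2-SVP in the gas phase. The blind forecast of 27.0 kcal/mol for the barrier in electronic energy above the minimum at the reactant end of the path at ωB97M-V/def2-TZVP//B3LYP-D3(BJ)/def2-SVP in the gas phase lies 11.5 kcal/mol under the calculated value.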